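`C[C:4]#[N+:1][O-:6].CC[C:3]#[C:9]C`

How high is the climb to a new five-membered ring when the one thing that changes is the group on C4?

Start with the methyl member as drawn: `C[C:4]#[N+:1][O-:6].CC[C:3]#[C:9]C>>CC[c:3]1[c:4](C)[n:1][o:6][c:9]1C`. Two molecules meet, `C[C:4]#[N+:1][O-:6]` and `C[C:9]#[C:3]CC`. Two bonds form in the same step, C4-C3 and O6-C9. The reacting atoms C4, N1, O6, C9 and C3 make up a ring of five atoms at the transition state, and the product is `CC[c:3]1[c:4](C)[n:1][o:6][c:9]1C`. C3 carries an ethyl group and C9 a methyl group. All five members share this partner and this pair of new bonds.

What differs, and where does it sit? The varied group stands on C4, a reacting atom that takes up the new bond to C3. The change therefore sits directly on the ring being made. The five partners are `C[C:4]#[N+:1][O-:6]` for the methyl member, `[O-:6][N+:1]#[C:4]C1CC1` for the cyclopropyl member, `CC[C:4]#[N+:1][O-:6]` for the ethyl member, `[O-:6][N+:1]#[C:4]Cl` for the chloro member and `CC(C)[C:4]#[N+:1][O-:6]` for the isopropyl member. Four of them join a carbon atom to C4: methyl, cyclopropyl, ethyl and isopropyl. In the cyclopropyl member that carbon belongs to a ring of three carbons, and in the isopropyl member it is a branch point. The chloro member alone joins a chlorine atom to C4.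

How high are the barriers, then? Unless the sentence names something else, read every energy as electronic energy at ωB97M-V/def2-TZVP on geometries from B3LYP-D3(BJ)/def2-SVP in the gas phase and every barrier as measured from the separated molecules. Among the first pair of groups, the barrier in electronic energy above the separated molecules at ωB97M-V/def2-TZVP//B3LYP-D3(BJ)/def2-SVP in the gas phase for the methyl member, 17.1 kcal/mol, is higher than that for the cyclopropyl member, 15.7 kcal/mol. Turning to the chlorine atom and the two-carbon chain, the barrier in electronic energy above the separated molecules at ωB97M-V/def2-TZVP//B3LYP-D3(BJ)/def2-SVP in the gas phase for the chloro member, 11.5 kcal/mol, is lower than that for the ethyl member, 16.8 kcal/mol. The branched group on C4 comes with a 16.4 kcal/mol barrier in electronic energy above the separated molecules at ωB97M-V/def2-TZVP//B3LYP-D3(BJ)/def2-SVP in the gas phase for the isopropyl member. The five members span a range of 5.6 kcal/mol between the lowest and the highest value of the barrier in electronic energy above the separated molecules at ωB97M-V/def2-TZVP//B3LYP-D3(BJ)/def2-SVP in the gas phase in the series.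

What do the new bonds look like at the top of the climb? By bond order is meant the Wiberg bond order in the IAO basis, by charge the IAO charge, at B3LYP-D3(BJ)/def2-SVP. In the calculation, the transition state is early in all five members. The bond between the varied position and the partner comes next, in rising order of the length of C4-C3 at the transition state: the cyclopropyl member, 2.24 Å, and the isopropyl member, 2.24 Å, and the methyl member, 2.24 Å, and the ethyl member, 2.25 Å, about the same; the chloro member, 2.31 Å.

Does the atom bearing the varied group carry a different charge from member to member? Computed for C4, in rising order of the charge on C4 at the transition state: the chloro member, -0.07 e; the cyclopropyl member, 0.02 e, and the ethyl member, 0.02 e, and the isopropyl member, 0.02 e, and the methyl member, 0.03 e, about the same. O6 is the atom on the way to its bond with C9, and in rising order of the charge on O6 at the transition state: the cyclopropyl member, -0.34 e, and the ethyl member, -0.34 e, and the isopropyl member, -0.34 e, and the methyl member, -0.34 e, about the same; the chloro member, -0.31 e.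

What remains is the whole journey, from the separate reactants to the separate product. The calculation places the methyl case at a reaction energy of -82.9 kcal/mol in electronic energy between the separate, relaxed molecules of the two sides at ωB97M-V/def2-TZVP//B3LYP-D3(BJ)/def2-SVP in the gas phase for the methyl member. The three-carbon ring on C4 goes with a reaction energy of -83.9 kcal/mol in electronic energy between the separate, relaxed molecules of the two sides at ωB97M-V/def2-TZVP//B3LYP-D3(BJ)/def2-SVP in the gas phase for the cyclopropyl member. The two-carbon chain comes with a reaction energy of -82.7 kcal/mol in electronic energy between the separate, relaxed molecules of the two sides at ωB97M-V/def2-TZVP//B3LYP-D3(BJ)/def2-SVP in the gas phase for the ethyl member. Chlorine on C4 brings a reaction energy of -95.6 kcal/mol in electronic energy between the separate, relaxed molecules of the two sides at ωB97M-V/def2-TZVP//B3LYP-D3(BJ)/def2-SVP in the gas phase for the chloro member. The branched group closes the list with a reaction energy of -82.6 kcal/mol in electronic energy between the separate, relaxed molecules of the two sides at ωB97M-V/def2-TZVP//B3LYP-D3(BJ)/def2-SVP in the gas phase for the isopropyl member.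

Does the reaction energy go along with the barrier here?

Among the five members, in every pair that differs in both, the lower barrier in electronic energy above the separated molecules at ωB97M-V/def2-TZVP//B3LYP-D3(BJ)/def2-SVP in the gas phase goes with the lower reaction energy between the separate, relaxed molecules of the two sides; in one further pair the barrier differs though the reaction energy does not.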